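The forecaster thought first of the unpaired electron on the substrate. The step as drawn is `N1N(c2ccccc2)C(/C(C=1c1ccccc1)=C\[NH:1][CH:7]CO)=O.[CH:4](=[CH2:8])C#N>>C1(N(N=C(c2ccccc2)/C1=C/[NH:1][C@@H:7]([CH2:8][CH:4]C#N)CO)c1ccccc1)=O`. As drawn, the step is an attack of a carbon radical on an alkene that bears an acceptor group.

The drawing reads plainly enough for anyone who makes such compounds. C7 carries a hydroxymethyl group and is bonded to N1. N1 is bonded to a carbon that is joined by a double bond to a five-membered ring, and this ring carries a carbonyl group and two phenyl groups. In the acrylonitrile, C8 is the methylene end and C4 bears the cyano group. C7-C8 forms, and C8-C4 turns into a single bond. In the product the unpaired electron is on C4, next to the cyano group.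

The forecaster reasoned that the cyano group would stabilise the unpaired electron on C4. It thought the lone pair on N1 would make C7 nucleophilic, which should suit the electron-poor alkene. It argued that the link from N1 into the ring carbonyl would draw off part of that lone pair. The forecaster reasoned that this should make the radical less nucleophilic but also less stabilised, and that the two effects would partly cancel. The forecaster expected a clearly exothermic step, since a sigma bond would replace a pi bond. It reasoned that the transition state should therefore be early, with a long forming bond. The forecaster reasoned that the barrier should be an electronic part plus a further free-energy charge for tightening the two partners.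

Now to the calculation. In what follows, the scale is gas-phase free energy (1 atm, 298 K, low modes treated after Grimme), from the two partners' complex. Energies and coordinates stem from the neural network potential OrbMol v2.

A chemist asks first how hard the step is. This step has a 12.9 kcal/mol barrier. The blind forecast of 10.0 kcal/mol for the barrier came out 2.9 kcal/mol too low. Its energy balance comes out as a reaction energy of -11.1 kcal/mol, between the minima at either end. Just one starting arrangement and conformer of the partners was followed.

Then the geometry, bond by bond. The two bonds around the new one appear with C8-C4 at 1.33 Å at the reactant end of the path and N1-C7 at 1.35 Å at the path's reactant end. The other side of the step has a C8-C4 length of 1.49 Å at the end of the path and N1-C7 at 1.45 Å at the product end, alongside C7-C8 at 1.55 Å at the path's end. The structure between them has C8-C4 measuring 1.36 Å at the saddle and N1-C7 at 1.37 Å at the saddle. The forming bond there comes in with C7-C8 at 2.24 Å at the saddle point. The guess of 2.30 Å for C7-C8 turned out 0.06 Å too long. The potential stands in for ωB97M-V/def2-TZVPD. Not drawn is a hydrogen bond at all three points, from a hydrogen on nitrogen of the substrate to a carbonyl oxygen of the substrate.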